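Start at the far end of the chain. All four starting materials are primary alcohols with three carbons in a row: `[CH3:3][CH2:2][CH2:1][OH:7]`, `O=C[CH2:3][CH2:2][CH2:1][OH:7]`, `NC(=O)[CH2:3][CH2:2][CH2:1][OH:7]` and `N#C[CH2:3][CH2:2][CH2:1][OH:7]`. C1 carries the hydroxyl group, C2 is a plain methylene in the middle, and C3 carries H3 and the one group that changes from member to member. In the hydrogen member that group is one more hydrogen, and C3 is a methyl end. In the formyl member it is an aldehyde carbon, in the carbamoyl member a carbon bearing oxygen and an amino group, and in the cyano member a carbon triple-bonded to nitrogen. The three groups attach to C3 through a carbon with a multiple bond to a heteroatom, and the formyl and carbamoyl groups share a carbon-oxygen double bond. The hydrogen member has nothing of the kind. In every case the group sits on the carbon that gives up H3, two bonds away from C1.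

The reaction is the same in all four, written here for the hydrogen member: `[OH:7][CH2:1][CH2:2][CH3:3]>>[CH2:3]=[CH2:2].[O:7]=[CH2:1].[H][H]`. H3-H7 forms as the one new bond. C3-H3, C2-C1 and O7-H7 break. C3-C2 rises to a double bond, and C1-O7 rises to a double bond. The reacting atoms H3, C3, C2, C1, O7 and H7 form a ring of six atoms at the transition state. One molecule comes apart into an alkene, formaldehyde and dihydrogen. In the three members with a carbon group, C3 keeps that group, and the new double bond ends up right beside the carbonyl or the cyano group: `C=CC=O`, `C=CC(N)=O` and `C=CC#N`.

The forecaster reasoned that a pi-accepting group would conjugate with the forming alkene and spread out the unsaturation building at C3. It thought that such a group would also weaken the breaking carbon-hydrogen bond. The forecaster judged that the hydrogen member would have the highest barrier, with nothing of this to offer. The forecaster judged that the formyl group would be the best acceptor of the three and would lower the barrier most. The cyano group was expected to conjugate well too, though somewhat less than the aldehyde carbonyl. The carbamoyl group was expected to be the weakest of the three because its nitrogen lone pair would already be donating into the carbonyl. The forecaster concluded that the carbamoyl member should sit between the cyano member and the hydrogen member.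

Before any energy, the yardstick: energies are given in electronic energy at ωB97M-V/def2-TZVP//B3LYP-D3(BJ)/def2-SVP in the gas phase, unless something else is named, and a barrier is counted from the minimum at the reactant end of the path. On the barriers themselves, the blind forecast that the barriers would rise in the order the formyl member, the cyano member, the carbamoyl member and the hydrogen member does not hold: in rising order of the barrier in electronic energy above the minimum at the reactant end of the path at ωB97M-V/def2-TZVP//B3LYP-D3(BJ)/def2-SVP in the gas phase: the carbamoyl member, 90.7 kcal/mol; the formyl member, 92.1 kcal/mol, and the hydrogen member, 92.1 kcal/mol, about the same; the cyano member, 96.5 kcal/mol. The series covers a range of 5.8 kcal/mol between the lowest and the highest value of the barrier in electronic energy above the minimum at the reactant end of the path at ωB97M-V/def2-TZVP//B3LYP-D3(BJ)/def2-SVP in the gas phase in the series.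

Next comes the cost of the whole fragmentation. In rising order of the reaction energy in electronic energy between the minima at the two ends of the path at ωB97M-V/def2-TZVP//B3LYP-D3(BJ)/def2-SVP in the gas phase: the carbamoyl member, 51.5 kcal/mol; the formyl member, 52.7 kcal/mol; the cyano member, 53.9 kcal/mol; the hydrogen member, 55.7 kcal/mol. Does the reaction energy go along with the barrier here? Among the four members, in four of the five pairs that differ in both, the lower barrier in electronic energy above the minimum at the reactant end of the path at ωB97M-V/def2-TZVP//B3LYP-D3(BJ)/def2-SVP in the gas phase goes with the lower reaction energy between the minima at the two ends of the path, in the other one with the higher.

Now the transition states themselves. One note on the ring: the bond orders are of Wiberg's kind, in the IAO basis and the charges are IAO charges, at B3LYP-D3(BJ)/def2-SVP. The transition state is late in all four members. Two of the rings can be read bond by bond. At the transition state of the hydrogen member, C3-H3 and O7-H7 are about equally far along. At the transition state of the carbamoyl member, C3-H3 and O7-H7 are about equally far along, and C2-C1 and H3-H7 are about equally far along at the transition state of the carbamoyl member.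

The carbon-carbon bond that breaks comes next. In rising order of the length of the bond named at the transition state: the formyl member, C1-C2, 2.16 Å, and the carbamoyl member, C2-C1, 2.17 Å, and the cyano member, C1-C2, 2.17 Å, about the same; the hydrogen member, C2-C1, 2.23 Å. Then the distance from C3 to H3, the bond beside the group that varies. The calculation has a C3-H3 distance of 1.62 Å at the transition state of the hydrogen member and a C3-H3 distance of 1.70 Å at the transition state of the formyl member. The remaining pair comes to a C3-H3 distance of 1.66 Å at the transition state of the carbamoyl member and a C3-H3 distance of 1.68 Å at the transition state of the cyano member. And the C3-H3 distance at the transition state, does it go along with the barrier? Among the four members, in two of the three pairs that differ in both, the lower barrier in electronic energy above the minimum at the reactant end of the path at ωB97M-V/def2-TZVP//B3LYP-D3(BJ)/def2-SVP in the gas phase goes with the shorter C3-H3 distance at the transition state, in the other one with the longer: the two do not go one way together; in two further pairs the barrier differs though that distance does not.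

Now the charges on the two carbons of the new double bond. In rising order of the charge on C3 at the transition state: the hydrogen member, -0.23 e; the formyl member, -0.14 e, and the cyano member, -0.13 e, and the carbamoyl member, -0.12 e, about the same. In rising order of the charge on C2 at the transition state: the carbamoyl member, -0.32 e, and the hydrogen member, -0.32 e, about the same; the cyano member, -0.29 e, and the formyl member, -0.29 e, about the same. Does the charge on C2 go along with the barrier? Among the four members, in every pair that differs in both, the lower barrier in electronic energy above the minimum at the reactant end of the path at ωB97M-V/def2-TZVP//B3LYP-D3(BJ)/def2-SVP in the gas phase goes with the more negative charge on C2 at the transition state; in two further pairs the barrier differs though that charge does not.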